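Reacting atoms as drawn in `C1[CH:5]=[CH:6][CH:7]=[CH:4]1.C[CH:9]=[S:1]>>C[C@@H:9]1[C@@H:5]2C[C@@H:4]([CH:7]=[CH:6]2)[S:1]1`: C9 carries a methyl group and one hydrogen, and S1 carries nothing beyond its double bond to C9.

As drawn, from left to right, this step is a hetero-Diels-Alder reaction of a diene with a thiocarbonyl compound.

The diene is cyclopentadiene, `[CH:6]1=[CH:5]C[CH:4]=[CH:7]1`, a five-membered ring; its ends C5 and C4 each hold one hydrogen, and both are joined to the ring's methylene carbon. The partner is thioacetaldehyde, `C[CH:9]=[S:1]`. The product side has one bicyclic molecule, `C[C@H:9]1[S:1][C@@H:4]2[CH:7]=[CH:6][C@H:5]1C2`. New bonds: C5-C9 and C4-S1. The new six-membered ring runs C9, C5, C6, C7, C4, S1, and the methylene carbon bridges C5 and C4. C5-C6 drops to a single bond, C7-C4 drops to a single bond, and C9-S1 drops to a single bond. C6-C7 rises to a double bond. C9, C5 and C4 are drawn as stereocentres in the product.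

The energies are electronic, in the gas phase; reaction energies are differences between the separate, relaxed molecules of the two sides; one set of geometries, optimised at B3LYP-D3(BJ)/def2-SVP, serves both levels. From M06-2X/def2-TZVP to ωB97M-V/def2-TZVP this step's reaction energy goes from -30.0 kcal/mol to -31.9 kcal/mol: the reaction energy shifts by -1.9 kcal/mol. Within the class, over 160 counted steps, the median shift is -2.8 kcal/mol, with eight of ten between -4.3 kcal/mol and -1.4 kcal/mol; this step, one of those counted, lies inside that span. With a further step of this class in hand, the reaction energy at ωB97M-V/def2-TZVP is estimated as the one at M06-2X/def2-TZVP less 2.8 kcal/mol, give or take 1.5 kcal/mol, that span's farthest reach from its median; the margin tells how well the one level can stand in for the other in this class, not how accurate either is; the margin, 1.5 kcal/mol, is more than half of the median's 2.8 kcal/mol: the rule tells which way the reaction energy shifts rather than by how much. For this step the rule yields -30.0 kcal/mol less 2.8 kcal/mol, that is -32.8 kcal/mol, where ωB97M-V/def2-TZVP gives -31.9 kcal/mol; the two values lie 0.9 kcal/mol apart, inside the margin; the rule aside, 1.9 kcal/mol separates the value at M06-2X/def2-TZVP from the value at ωB97M-V/def2-TZVP.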